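In `C/[N:8]=[N+:7](\C)[N-:5]c1cccc(Cl)c1` a chain of three nitrogens carries the groups: N5 bears the chlorophenyl ring and the formal negative charge, N7 bears a methyl group and the formal positive charge, and N8 bears a methyl group. In `FC(F)(F)[C:6]#[CH:4]` C6 bears the trifluoromethyl group and C4 bears a hydrogen. As drawn, the step is `C/[N:8]=[N+:7](\C)[N-:5]c1cccc(Cl)c1.FC(F)(F)[C:6]#[CH:4]>>C[N:8]1[N:7](C)[N:5](c2cccc(Cl)c2)[C:6](C(F)(F)F)=[CH:4]1`.

As drawn, from left to right, this step is a 1,3-dipolar cycloaddition of an azimine to an alkyne.

What changes? N8-C4 and N5-C6 form and close a ring of five atoms, N8-N7 drops to a single bond, and the triple bond C4-C6 ends as the ring double bond.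

What should the structures say about the energy? The forecaster reasoned that the trifluoromethyl group lowered the empty orbital of the alkyne. It reasoned that the filled orbital of the dipole would then meet that empty orbital. The forecaster argued that azimines were high-energy dipoles with weak nitrogen-nitrogen bonding. The forecaster concluded that all this should ease the barrier. Two new carbon-nitrogen single bonds and the loss of the dipole's separated charges should carry the step downhill. It reasoned that the product gained no aromatic ring and that this should limit the energy released.

What follows is electronic energy at ωB97M-V/def2-TZVP on geometries from B3LYP-D3(BJ)/def2-SVP in the gas phase wherever nothing else is named, with each barrier counted from the separated molecules.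

How high is the barrier, then? The calculation gives an 11.8 kcal/mol barrier in electronic energy above the separated molecules at ωB97M-V/def2-TZVP//B3LYP-D3(BJ)/def2-SVP in the gas phase. The blind forecast of 12.0 kcal/mol for the barrier in electronic energy above the separated molecules at ωB97M-V/def2-TZVP//B3LYP-D3(BJ)/def2-SVP in the gas phase came out 0.2 kcal/mol too high, which counts as a hit.

What happens to this number when the kind of energy changes? Next comes a 12.4 kcal/mol barrier in electronic energy with zero-point energy above the separated molecules at ωB97M-V/def2-TZVP//B3LYP-D3(BJ)/def2-SVP in the gas phase. The enthalpy of activation is the difference in enthalpy between the saddle point and the starting molecules, with zero-point and thermal energy included. For this quantity the saddle point stands at a 12.2 kcal/mol barrier in enthalpy above the separated molecules at ωB97M-V/def2-TZVP//B3LYP-D3(BJ)/def2-SVP in the gas phase. Free energy brings a 23.9 kcal/mol barrier in free energy (harmonic, 1 atm) above the separated molecules at ωB97M-V/def2-TZVP//B3LYP-D3(BJ)/def2-SVP in the gas phase. Treating the low modes after Grimme leads to a 25.4 kcal/mol barrier in free energy (low modes after Grimme, 1 atm) above the separated molecules at ωB97M-V/def2-TZVP//B3LYP-D3(BJ)/def2-SVP in the gas phase. The other standard state carries a 22.0 kcal/mol barrier in free energy (harmonic, 1 M) above the separated molecules at ωB97M-V/def2-TZVP//B3LYP-D3(BJ)/def2-SVP in the gas phase. With the low modes after Grimme, that standard state carries a 23.5 kcal/mol barrier in free energy (low modes after Grimme, 1 M) above the separated molecules at ωB97M-V/def2-TZVP//B3LYP-D3(BJ)/def2-SVP in the gas phase.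

What do other levels make of the same structures? On the geometries optimised at B3LYP-D3(BJ)/def2-SVP, the saddle point's and those of the minima on both sides, the barrier in electronic energy above the separated molecules in the gas phase comes to 7.5 kcal/mol at B3LYP-D3(BJ)/def2-SVP, 13.2 kcal/mol at M06-2X/def2-TZVP, 11.9 kcal/mol at ωB97X-D/6-311+G(d,p), 14.4 kcal/mol at ωB97X-D/def2-TZVP and 11.8 kcal/mol at ωB97M-V/def2-TZVP. Measured from the geometry's own level, the shifts come one by one. Going from B3LYP-D3(BJ)/def2-SVP to M06-2X/def2-TZVP//B3LYP-D3(BJ)/def2-SVP, in electronic energy in the gas phase, raises the barrier, counted from the separated molecules, by 5.6 kcal/mol. In the same way, going from B3LYP-D3(BJ)/def2-SVP to ωB97X-D/6-311+G(d,p)//B3LYP-D3(BJ)/def2-SVP, in electronic energy in the gas phase, raises the barrier, counted from the separated molecules, by 4.3 kcal/mol. Likewise, going from B3LYP-D3(BJ)/def2-SVP to ωB97X-D/def2-TZVP//B3LYP-D3(BJ)/def2-SVP, in electronic energy in the gas phase, raises the barrier, counted from the separated molecules, by 6.9 kcal/mol.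

Where does the step lead? The path ends with a reaction energy of -54.5 kcal/mol in electronic energy between the minima at the two ends of the path at ωB97M-V/def2-TZVP//B3LYP-D3(BJ)/def2-SVP in the gas phase. It also shows a reaction energy of -51.6 kcal/mol in electronic energy between the minima at the two ends of the path at B3LYP-D3(BJ)/def2-SVP in the gas phase. The step carries a reaction energy of -60.8 kcal/mol in electronic energy between the separate, relaxed molecules of the two sides at ωB97M-V/def2-TZVP//B3LYP-D3(BJ)/def2-SVP in the gas phase. The blind forecast of -45.0 kcal/mol for the reaction energy in electronic energy between the separate, relaxed molecules of the two sides at ωB97M-V/def2-TZVP//B3LYP-D3(BJ)/def2-SVP in the gas phase came out 15.8 kcal/mol too high.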